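Start at the far end of `Cc1oc(C)[n:5]c1[C:2]([NH:3][c:1]1cncc(-c2cc(Cl)cc(Cl)c2)c1[N:7]1CCC(N)CC1)=[O:4]`, case A: a five-membered ring holding oxygen and N5, with two methyl groups on it. The ring carbon beside N5 carries C2, a carbonyl carbon bearing O4. From C2 we step to N3, which holds H3 and C1 of a pyridine ring. Beside C1 that ring bears N7 of an aminopiperidine ring, and one atom further round sits a dichlorophenyl group.

Now `Fc1ccc(-c2c3ncccn3n[c:12]2[NH:9][C:8]([CH2:10]CC2CCCC2)=[O:13])cc1`, case B, from its fluorophenyl end. That ring sits on a fused pair, a five-membered ring joined to a six-membered one, and C12 of the five-membered ring holds N9. N9 carries H9 and C8; C8 carries O13 and C10, which begins a two-carbon chain ending in a cyclopentane ring.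

The step, each time, is a turn around the bond from carbon to nitrogen of an N-aryl amide. The axis looks alike in both drawings: a carbonyl carbon bonded to a nitrogen that holds one hydrogen and one aromatic ring carbon. Both energies and geometries were computed with the neural network potential OrbMol v2. The neighbours differ, though. In case A the carbonyl carbon sits on an aromatic ring, and H3 has N5 on one flank and N7 on the other. In case B the carbonyl carbon sits on the open chain at C10, and the nitrogen leads into the fused pair.

Now the motion itself, atom by atom. At the start C1 of case A stands on the side of O4, and at the end H3 does. C2-N3 of case A is 1.36 Å at the start, 1.44 Å at the saddle point and 1.36 Å at the end. The contact H3···N5 of case A moves from 2.3 Å through 2.8 Å in the transition structure to 4.0 Å. At the saddle point the contact H3···N7 of case A comes to 2.2 Å; it is 2.2 Å at the start and 3.3 Å at the end. A turn about N3-C1 of case A comes with the motion.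

The potential was built to copy ωB97M-V with def2-TZVPD. Energies come next, all counted from one place. The measure is gas-phase electronic energy, from the starting minimum. The first profile gives a climb of 17.6 kcal/mol to the saddle point for case A. Each barrier comes from one starting conformer only. The second minimum of case A sits 5.1 kcal/mol above the first. Each molecule has a single located saddle point here, and more may exist.

Over to the second drawing. At the start H9 of case B stands on the side of O13, and at the end C12 does. C8-N9 of case B moves from 1.39 Å through 1.46 Å in the transition structure to 1.38 Å. A turn about C8-C10 of case B comes with the motion, and the group joined through N9-C12 of case B turns as well. The second profile has a saddle point 12.5 kcal/mol above the start for case B. End minus start of case B is 0.1 kcal/mol, too little to call one the lower.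

From case B to case A the barrier goes up by 5.1 kcal/mol. Read that figure with both drawings open, dichlorophenyl and aminopiperidine on one page, fluorophenyl and cyclopentane on the other. These molecules differ in more than the groups beside the axis.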